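`CO[c:2]1[cH:6][cH:9]c(=O)o[cH:1]1.c1csc([C:7]#[CH:8])c1>>CO[C:2]1=[CH:6][C@H:9]2C(=O)O[C@@H:1]1[C:7](c1cccs1)=[CH:8]2`

`O=c1o[cH:1][c:2](Cl)[cH:6][cH:9]1.c1csc([C:7]#[CH:8])c1>>O=C1O[C@H:1]2[C:2](Cl)=[CH:6][C@@H:9]1[CH:8]=[C:7]2c1cccs1`

The two reactions shown share their class: either one, taken from left to right as drawn, is a Diels-Alder reaction of a 2-pyrone with an alkyne.

The methoxy member and the chloro member share one left-hand partner, a terminal alkyne whose carbon C7 carries a thienyl ring and whose carbon C8 carries hydrogen. The other left-hand partner is a pyrone, a six-membered ring of five carbons and one oxygen, with a carbonyl group in the ring. Along this ring, C1 stands next to the ring oxygen, C9 stands next to the carbonyl carbon, and the chain runs C1, C2, C6, C9. The right-hand side of each member is a single molecule, a bridged bicyclic lactone. Two bonds form, C9-C8 and C1-C7. These close a new six-membered carbon ring, bridged by the ester link of the former pyrone. No pair of atoms bonded on the left-hand side is parted on the right-hand side. C8-C7 drops from a triple to a double bond, C2-C1 and C9-C6 each drop to a single bond, and C6-C2 rises to a double bond. The one group changed between the members stands on C2: the methoxy group in the methoxy member, the chloro group in the chloro member. On the left-hand side, C2 carries this group and is doubly bonded to C1, one of the two atoms that take a new bond. On the right-hand side, the group is still on C2, now doubly bonded to C6 and singly bonded to C1, which carries the new bond to C7. C9, the other atom that takes a new bond, lies two bonds from C2 on both sides.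

Reactants and products keep the structures optimised at B3LYP-D3(BJ)/def2-SVP, where their harmonic frequencies are computed as well; which member has the lower, that is the more negative, reaction energy is said only for differences above 1.0 kcal/mol; what is compared throughout is the reaction energy at B3LYP-D3(BJ)/def2-SVP in the gas phase; either member's reaction energy is a difference between the separate, relaxed molecules of the two sides: right-hand side less left-hand side; the conditions behind a free energy are an ideal gas at 1 atm for each molecule, and 298.15 K; two molecules end as one in both reactions: translation and rotation are given up for vibration, a loss of entropy that the free energy counts and the electronic energy does not. The methoxy member has a reaction energy of -43.4 kcal/mol in electronic energy, the chloro member one of -40.6 kcal/mol: the methoxy member is lower in reaction energy by 2.8 kcal/mol. In free energy the reaction energy of the methoxy member is -25.4 kcal/mol and that of the chloro member -22.7 kcal/mol; the methoxy member's reaction energy is the lower of the two, by 2.7 kcal/mol. Run the chloro member's reaction forwards and the methoxy member's backwards, on paper: the energy of that exchange is the chloro member's reaction energy less the methoxy member's. The step from electronic energy to free energy changes the reaction energy of the methoxy member by +18.0 kcal/mol and that of the chloro member by +17.9 kcal/mol; the difference was +2.8 kcal/mol and becomes +2.7 kcal/mol: a change of 0.1 kcal/mol. Within the class (533 counted pairs from 315 reactions), the median sizes are 17.9 kcal/mol for the shift of a reaction energy and 0.6 kcal/mol for the change of a difference; in eight pairs out of ten the change stays at 1.9 kcal/mol or less; for the 414 pairs that can be ranked in electronic energy, the ranking in free energy is the same in 359, reversed in 2 and too close to call in 53; that count includes this pair. On a further pair from this class, no correction is applied: the difference in electronic energy is taken over in free energy, and eight times out of ten that misses by 1.9 kcal/mol or less; the lower member stays the lower in 359 of 414 pairs that can be ranked; single reaction energies are shifted at least twice as much, 17.9 kcal/mol against 0.6 kcal/mol in the median; agreement between the two settings is counted; the accuracy of the harmonic treatment is a separate matter. The rule, applied to this pair, misses by 0.1 kcal/mol, within the 1.9 kcal/mol allowed; in electronic energy as in free energy, the lower reaction energy belongs to the methoxy member.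

How often such an estimate holds was counted on some computed cases of the class; for further cases it may hold less often.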